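Every bond stays the same on both sides of this step. The atoms keep their partners. Only the shape of a ring can move.

`[N:1]([CH:7]1[CH2:3][CH2:5][CH2:4][CH2:6][CH2:2]1)(Cc1c2c(oc(Cc3ccccc3)c2)ccc1O)C`

I read the drawing from the nitrogen. N1 carries a methyl, a carbon arm and the ring carbon C7. The arm runs through a methylene to a benzofuran, with a hydroxyl on the neighbouring ring carbon and a benzyl group on the furan ring. That whole arm stays out of my moving part. My moving part is the saturated ring C7-C3-C5-C4-C6-C2. The step is a cyclohexane ring leaving its chair. I keep the arm in view and follow the ring atoms. A neural network potential named OrbMol v2 supplied the energies and geometries. Before the numbers, I set down a blind forecast, made from the drawing and the motion alone.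

The forecaster took the ring as a plain saturated carbocycle with a single substituent and let the parent ring set most of the numbers. Leaving the chair, it reasoned, forced several carbon-carbon bonds through eclipsed arrangements, and the top of the climb was pictured as a half-chair-like geometry with most ring atoms nearly coplanar. The end point was taken for a twist-boat rather than a true boat, because twisting relieved the flagpole contact and part of the eclipsing. The phenol hydroxyl was thought to donate a hydrogen bond to N1 and lock the arm in a chelate, yet that contact sat outside the ring and was judged to survive the motion almost unchanged. In the twist-boat, N1 was given a pseudo-equatorial site, and the ring was allowed the twist that kept C7 away from the flagpole-like positions. A branched substituent seemed likely to stiffen the torsions around C7, which pointed to a small upward push on the barrier, partly offset by relief of crowding already present there. The end state was therefore placed near the parent value, perhaps slightly above it.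

Now I open the calculation. In the chair, N1 on C7 is equatorial. The potential imitates ωB97M-V/def2-TZVPD. I follow the ring atoms next. From the chair the ring moves to a boat-like form. The ring's puckering amplitude reads 0.59 Å in the transition structure, against 0.58 Å in the chair and 0.78 Å in the boat-like form. Those are the geometries, and I turn to the energies. Gas-phase electronic energy is meant, measured from the first minimum, unless said otherwise. I read a climb of 10.7 kcal/mol in electronic energy to the saddle point. The path started from a single initial conformer. I add a free energy barrier of 10.8 kcal/mol at 298 K (Grimme's treatment of low modes). The forecast named a figure for the climb, and I check it now. The guess for the barrier in electronic energy, 10.8 kcal/mol, lay 0.1 kcal/mol too high. The forecast also named a figure for the end point. The second minimum sits 5.8 kcal/mol above the first in electronic energy. For the end minus the start in electronic energy the guess came to 6.0 kcal/mol, 0.2 kcal/mol too high. The free energy of the step at 298 K comes to 5.6 kcal/mol. I also note 4.9 kcal/mol in electronic energy for the reverse step. The inverted chair lies beyond this step and was not computed.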